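Begin with the ring of five reacting atoms in which the bonds change at the saddle point; here is the reaction as drawn: `COC(=O)[C:9](C)=[N+:8]=[N-:1].Cl[C:2]#[CH:7]>>COC(=O)[C@:9]1(C)[N:8]=[N:1][C:2](Cl)=[CH:7]1`. As drawn, from left to right, this step is a 1,3-dipolar cycloaddition of a diazo compound to an alkyne.

What does each molecule bring to that ring? The diazo compound, `COC(=O)[C:9](C)=[N+:8]=[N-:1]`, brings three atoms in a row: C9, N8 and N1. C9 is its carbon end, and it carries a methyl group and a methyl ester group, attached through the carbonyl carbon. N8 is the central nitrogen, with a formal positive charge, and N1 is the terminal nitrogen, with a formal negative charge. The alkyne, `[CH:7]#[C:2]Cl`, brings the other two atoms, C2 and C7, joined by a triple bond. C2 carries the chlorine atom, and C7 carries the hydrogen atom.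

Which new bonds do you draw? Two bonds form. C9-C7 joins the carbon end of the diazo compound to the hydrogen-bearing carbon of the alkyne, and N1-C2 joins the terminal nitrogen to the chlorine-bearing carbon. Does any bond break as drawn? None does. And the bonds already there? C9-N8 drops to a single bond, and C7-C2 drops to a double bond. N8-N1 is drawn as a double bond on both sides of the arrow.

What is new in the product, `COC(=O)[C@@:9]1(C)[CH:7]=[C:2](Cl)[N:1]=[N:8]1`? It has a closed ring of carbon and nitrogen atoms and carries no formal charges. C9 now bears four different groups: the methyl group, the ester group, N8 and C7. The drawing gives that centre a defined configuration.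

Counted from the separated molecules; in this class two molecules meet at the saddle point; all at B3LYP-D3(BJ)/def2-SVP in the gas phase, the geometries and harmonic frequencies too. Added here is the change in zero-point energy, the energy that a molecule's vibrations keep even at absolute zero. A correction of +0.6 kcal/mol leads from 14.0 kcal/mol in electronic energy to 14.6 kcal/mol with zero-point energy. Over 227 counted reactions of the class: a median of +0.8 kcal/mol, +0.5 kcal/mol to +1.2 kcal/mol for four in five. What to try on a further reaction of the class: add 0.8 kcal/mol, allow a margin of 0.4 kcal/mol; at least four cases in five stayed inside that. 14.0 kcal/mol plus 0.8 kcal/mol makes 14.8 kcal/mol; computed: 14.6 kcal/mol; the gap, 0.2 kcal/mol, lies inside the margin.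

How often such an estimate holds was counted on some computed cases of the class; for further cases it may hold less often.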